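The question is how high the barrier of the step below stands, and how far that number differs from one level of theory to the next.

The reaction as drawn is `COC(=O)[c:7]1c(=O)o[cH:3][cH:6][cH:8]1.C[C:2](CO)=[CH2:5]>>COC(=O)[C@@:7]12C(=O)O[C@@H:3]([CH:6]=[CH:8]1)[C@:2](C)(CO)[CH2:5]2`. On the ring of `COC(=O)[c:7]1[cH:8][cH:6][cH:3]oc1=O`, C7 carries the ester group and stands next to the ring carbonyl group, while C3 carries a hydrogen and is bonded to the ring oxygen. This ring has six atoms: C7, C8, C6, C3, the ring oxygen and the ring carbonyl carbon. C8 and C6 carry hydrogens and link C7 to C3. On the alkene `[CH2:5]=[C:2](C)CO`, C2 carries a methyl group and a hydroxymethyl group, and C5 is a methylene end.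

Two new bonds join the molecules: C7-C5 forms and C3-C2 forms. C7-C8 drops to a single bond, C6-C3 drops to a single bond, C5-C2 drops to a single bond, and C8-C6 rises to a double bond. In the product, three bridges link C7 and C3: C8 and C6; the ring carbonyl carbon and the ring oxygen; C5 and C2. As drawn, from left to right, this step is a Diels-Alder reaction of a 2-pyrone with an alkene.

The saddle point and the minima on both sides were optimised at B3LYP-D3(BJ)/def2-SVP in the gas phase, and every other level named here is a single point on those structures. How high is the barrier at the level of the optimisation? What does each other level give for this same saddle point? And by how much does each of those numbers stand apart from the one at the level of the optimisation?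

Energies are given in electronic energy at B3LYP-D3(BJ)/def2-SVP in the gas phase, unless something else is named, and a barrier is counted from the separated molecules. For the optimised saddle point, the calculation gives a barrier of 13.2 kcal/mol in electronic energy above the separated molecules at B3LYP-D3(BJ)/def2-SVP in the gas phase. A single point on these structures yields a barrier of 19.3 kcal/mol in electronic energy above the separated molecules at B3LYP-D3(BJ)/def2-TZVP//B3LYP-D3(BJ)/def2-SVP in the gas phase. Next in the series comes a barrier of 14.2 kcal/mol in electronic energy above the separated molecules at M06-2X/6-31G(d)//B3LYP-D3(BJ)/def2-SVP in the gas phase. The following single point brings a barrier of 19.0 kcal/mol in electronic energy above the separated molecules at M06-2X/def2-TZVP//B3LYP-D3(BJ)/def2-SVP in the gas phase. Then stands a barrier of 10.9 kcal/mol in electronic energy above the separated molecules at PBE0-D3(BJ)/def2-SVP//B3LYP-D3(BJ)/def2-SVP in the gas phase. The series closes with a barrier of 22.3 kcal/mol in electronic energy above the separated molecules at ωB97X-D/def2-TZVP//B3LYP-D3(BJ)/def2-SVP in the gas phase.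

Now the reaction energies, taken in the same order of levels. The step from the two starting molecules to `COC(=O)[C@]12C=C[C@H](OC1=O)[C@](C)(CO)C2` has a reaction energy in electronic energy between the separate, relaxed molecules of the two sides at B3LYP-D3(BJ)/def2-SVP in the gas phase that comes to -27.5 kcal/mol. The next two entries are a reaction energy in electronic energy between the separate, relaxed molecules of the two sides at B3LYP-D3(BJ)/def2-TZVP//B3LYP-D3(BJ)/def2-SVP in the gas phase that comes to -19.0 kcal/mol and a reaction energy in electronic energy between the separate, relaxed molecules of the two sides at M06-2X/6-31G(d)//B3LYP-D3(BJ)/def2-SVP in the gas phase that comes to -34.7 kcal/mol. Then come a reaction energy in electronic energy between the separate, relaxed molecules of the two sides at M06-2X/def2-TZVP//B3LYP-D3(BJ)/def2-SVP in the gas phase that comes to -27.9 kcal/mol and a reaction energy in electronic energy between the separate, relaxed molecules of the two sides at PBE0-D3(BJ)/def2-SVP//B3LYP-D3(BJ)/def2-SVP in the gas phase that comes to -37.3 kcal/mol. The series closes with a reaction energy in electronic energy between the separate, relaxed molecules of the two sides at ωB97X-D/def2-TZVP//B3LYP-D3(BJ)/def2-SVP in the gas phase that comes to -27.5 kcal/mol.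

Back to the barrier, with each single point held against the level of the optimisation. Set against B3LYP-D3(BJ)/def2-SVP, B3LYP-D3(BJ)/def2-TZVP//B3LYP-D3(BJ)/def2-SVP raises the barrier, counted from the separated molecules, by 6.1 kcal/mol, both in electronic energy in the gas phase. In the same way, set against B3LYP-D3(BJ)/def2-SVP, M06-2X/def2-TZVP//B3LYP-D3(BJ)/def2-SVP raises the barrier, counted from the separated molecules, by 5.8 kcal/mol, both in electronic energy in the gas phase. Next, set against B3LYP-D3(BJ)/def2-SVP, PBE0-D3(BJ)/def2-SVP//B3LYP-D3(BJ)/def2-SVP lowers the barrier, counted from the separated molecules, by 2.3 kcal/mol, both in electronic energy in the gas phase. Finally, set against B3LYP-D3(BJ)/def2-SVP, ωB97X-D/def2-TZVP//B3LYP-D3(BJ)/def2-SVP raises the barrier, counted from the separated molecules, by 9.1 kcal/mol, both in electronic energy in the gas phase.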